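In `C=[C:9](C[C:6](O)=[O:2])[CH:7](O)[OH:1]>>O[CH:7]=[O:1].C=[C:9]1C[C:6]1(O)[OH:2]`, the bonds to be made are C6-C9 and O2-H1, and the bonds to be broken are C7-C9 and O1-H1. The steps classed with this one are steps that start from one molecule, taken from two public data sets and computed anew; they share one pattern of bonds with it: a carbon-carbon bond forms, a hydrogen-oxygen bond forms, a carbon-carbon bond breaks, a hydrogen-oxygen bond breaks, a carbon-oxygen single bond becomes a double bond and a carbon-oxygen double bond becomes a single bond. For the class it counts which bonds change and which of them share an atom, nothing else in the molecule; no member has more than 10 non-hydrogen atoms.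

The reactant `C=[C:9](C[C:6](=[O:2])O)[CH:7](O)[OH:1]` is a carboxylic acid: C6 carries a hydroxyl group and the double bond to O2, and a methylene carbon links C6 to C9. C9 is an alkene carbon, double-bonded to a terminal methylene group and singly bonded to C7. C7 is a geminal diol carbon: it bears one hydrogen and two hydroxyl groups, and O1-H1 is one of them. H1 leaves O1 and bonds to O2, C7-O1 rises to a double bond, and C6-O2 drops to a single bond. The product `[O:1]=[CH:7]O` is formic acid, with C7 as its carbon. The second product, `C=[C:9]1C[C:6]1(O)[OH:2]`, holds a new three-membered carbon ring made up of C6, C9 and the methylene carbon that linked them in the reactant. C6 now bears two hydroxyl groups, O2-H1 among them, and C9, a ring atom, carries the double bond to the terminal methylene group.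

Gas phase, electronic energies, barriers from the minimum at the reactant end of the path; the geometries come from B3LYP-D3(BJ)/def2-SVP. This step's barrier reads 75.4 kcal/mol at B3LYP-D3(BJ)/def2-SVP and 82.0 kcal/mol at ωB97M-V/def2-TZVP, a move by +6.6 kcal/mol. Among the 178 steps of its class computed alike the median move is +4.3 kcal/mol; between +1.9 kcal/mol and +7.0 kcal/mol lie eight of ten: this step lies inside that span. For a next step computed alike expect the barrier at ωB97M-V/def2-TZVP within 2.7 kcal/mol of its barrier at B3LYP-D3(BJ)/def2-SVP plus the class's median: it held in eight of ten or more of these steps. Taken as it is, this step's barrier at B3LYP-D3(BJ)/def2-SVP misses the one at ωB97M-V/def2-TZVP by 6.6 kcal/mol; the sum with the median, 79.7 kcal/mol, is 2.3 kcal/mol off, within the allowance. The 178 steps counted include this step.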